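`C[N-:2][N+:5]#[C:7]c1ccc([N+](=O)[O-])cc1.CS[C:1]#[CH:8]`

A methyl group sits on N2, and a phenyl ring sits on C7, with a nitro group at the ring position opposite C7. Between these two atoms stands N5, which carries no group of its own. N2 bears the formal negative charge and N5 the formal positive charge, and N5 is joined to C7 by a triple bond. The second molecule is an alkyne: C1 carries a methylthio group, attached through its sulfur, and C8, at the open end of the triple bond, carries a single hydrogen. Drawn in full, the reaction is `C[N-:2][N+:5]#[C:7]c1ccc([N+](=O)[O-])cc1.CS[C:1]#[CH:8]>>CS[c:1]1[c:7](-c2ccc([N+](=O)[O-])cc2)[n:5][n:2](C)[cH:8]1`. Two bonds form: C7-C1 joins the carbon end of the first molecule to the sulfur-bearing alkyne carbon, and N2-C8 joins its nitrogen end to the alkyne carbon that holds the hydrogen. No bond breaks as drawn. Neither C7-N5 nor C1-C8 stays a triple bond; each remains as a bond of the new ring. N2 and N5 carry no formal charge in the product. The new ring has five atoms, two of them nitrogen and three of them carbon.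

This reaction's class has a card (the numbers of one class's reactions, counted together), which rests on 31 reactions of our own computing; each is, as drawn, a 1,3-dipolar cycloaddition of a nitrile imine to an alkyne; these reactions all pair a nitrile imine with a terminal alkyne; where a reaction has more than one path, the card counts the one that bonds the substituted carbon of the alkyne to the carbon end of the dipole. The level is ωB97M-V/def2-TZVP//B3LYP-D3(BJ)/def2-SVP in the gas phase, the energies are electronic, and a barrier counts from the complex of the two partners. 12.0 kcal/mol is the card's median barrier, and 9.3 kcal/mol to 14.0 kcal/mol holds eight of ten of its barriers. With each member left out in turn, the median of the others misses its barrier by 1.7 kcal/mol on the mean and comes within two kcal/mol for 65% of them. The estimate for this reaction is 12.0 kcal/mol: the median of the members beside it. The barrier that the calculation finds for this reaction is 11.4 kcal/mol. Among the card's barriers this one lies inside the span that holds eight of ten. The estimate stands 0.6 kcal/mol too high, which is smaller than the 1.7 kcal/mol that the card errs by on the mean. At the saddle point, C7-C1 measures 2.32 Å to 2.47 Å in eight of ten of the card's reactions, 2.37 Å by the card's estimate and 2.45 Å in the calculation; N2-C8 measures 2.27 Å to 2.48 Å in eight of ten of the card's reactions, 2.39 Å by the card's estimate and 2.31 Å in the calculation.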